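In `[H]/N=C\[N:9](C)[O:1][CH2:3]C>>[H]/N=C\[N+:9](C)([O-:1])[CH2:3]C`, an ethyl group is attached through its methylene carbon C3 to the oxygen O1, and O1 is attached in turn to the tertiary nitrogen N9. A carbon-nitrogen bond forms and a carbon-oxygen bond breaks: this step and the other members of its class, steps that start from one molecule, taken from two public data sets and computed anew, share this pattern of bonds. Of a structure only the changing bonds, and which of them have an atom in common, decide on membership; 10 non-hydrogen atoms is the largest member's size. The reactant is a neutral open chain built around N9. Besides O1, this nitrogen carries a methyl group and a formimidoyl group, whose carbon is joined by a double bond to an imine nitrogen with one hydrogen. O1 has two neighbours, N9 and C3. C3 bears two hydrogens and the methyl group of the ethyl unit. Both changing bonds end at C3: C3-O1 breaks and C3-N9 forms in the same step, with the ethyl group shifting from the oxygen to the adjacent nitrogen. The product is an amine oxide: the new C3-N9 bond gives N9 four substituents and a formal positive charge, and O1, with N9 as its sole neighbour, carries a formal negative charge. Counted from the minimum at the reactant end of the path: electronic energies, gas phase, geometries from B3LYP-D3(BJ)/def2-SVP throughout. At B3LYP-D3(BJ)/def2-SVP this step's barrier is 77.7 kcal/mol, at ωB97M-V/def2-TZVP 76.3 kcal/mol: a move by -1.4 kcal/mol. In its class, 120 steps computed alike, the same change comes to -0.6 kcal/mol in the median and to between -2.1 kcal/mol and +3.6 kcal/mol in eight of ten: this step lies inside that span. The class's median move, -0.6 kcal/mol, is smaller than the allowance, so it is the allowance that counts; for a next step of this class computed alike, add the class's median to its barrier at B3LYP-D3(BJ)/def2-SVP and allow 4.2 kcal/mol either way for the barrier at ωB97M-V/def2-TZVP: of the steps counted, eight of ten or more bear that out. Left as it stands, this step's 77.7 kcal/mol at B3LYP-D3(BJ)/def2-SVP lies 1.4 kcal/mol from its barrier at ωB97M-V/def2-TZVP; the sum with the median, 77.1 kcal/mol, is 0.8 kcal/mol off, within the allowance. This step is one of the 120 steps counted.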